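The first thing I look at is the drawing: `COC(OC)/[C:1](=[CH:3]/[CH-:5][N+:8]#[C:4]C)[CH3:6]>>COC(OC)[C:1](/[CH:3]=[CH:5]\[N:8]=[CH:4]\C)=[CH2:6]`. C1 carries three things: the methyl carbon C6, an acetal carbon with two methoxy groups, and a double bond to C3. C3 is joined to C5, which bears the formal negative charge and is bonded to N8, which bears the formal positive charge. N8 is triply bonded to C4, and C4 carries a methyl group of its own. H6 is one of the three hydrogens on C6. On the right-hand side the formal charges are gone, the former H6 stands on C4, C4 keeps its methyl group, and C6 is a methylene end.

The step drawn here, read from left to right, is a [1,6] shift of hydrogen from a methyl group, cis to the dipole on the far carbon of the vinyl group, to the nitrile carbon of a C-vinyl nitrile ylide, giving a 2-azatriene.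

Reading across the arrow, H6-C4 forms and H6-C6 breaks. C6-C1 rises to a double bond, C3-C5 rises to a double bond, C1-C3 drops to a single bond, and C4-N8 drops from a triple to a double bond.

Anyone planning around this step has some plain questions. How high is the climb that carries H6 across from C6 to C4? From what point is that climb counted? What happens to the number when the level of theory changes on the same geometries, and what happens when a solvent model comes in?

What follows is electronic energy at ωB97M-V/def2-TZVP on geometries from B3LYP-D3(BJ)/def2-SVP in the gas phase, with each barrier counted from the reactant at its lowest located minimum, wherever nothing else is named. The saddle point for the hydrogen move stands at a barrier that comes to 15.1 kcal/mol in electronic energy above the reactant at its lowest located minimum at ωB97M-V/def2-TZVP//B3LYP-D3(BJ)/def2-SVP in the gas phase.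

The minimum at the reactant end of the path is a starting point of its own. The same saddle point has a barrier that comes to 14.1 kcal/mol in electronic energy above the minimum at the reactant end of the path at ωB97M-V/def2-TZVP//B3LYP-D3(BJ)/def2-SVP in the gas phase.

Now I keep the geometries and swap the method. The barrier in electronic energy above the reactant at its lowest located minimum in the gas phase, always with the saddle point and the minima on both sides as optimised at B3LYP-D3(BJ)/def2-SVP, comes to 12.5 kcal/mol at B3LYP-D3(BJ)/def2-SVP, 13.7 kcal/mol at M06-2X/6-31G(d), 15.9 kcal/mol at M06-2X/def2-TZVP, 12.7 kcal/mol at ωB97X-D/def2-SVP and 15.1 kcal/mol at ωB97M-V/def2-TZVP. Each method can then be held against the level that produced the geometries. Going from B3LYP-D3(BJ)/def2-SVP to M06-2X/6-31G(d)//B3LYP-D3(BJ)/def2-SVP, in electronic energy in the gas phase, raises the barrier, counted from the reactant at its lowest located minimum, by 1.2 kcal/mol. Going from B3LYP-D3(BJ)/def2-SVP to M06-2X/def2-TZVP//B3LYP-D3(BJ)/def2-SVP, in electronic energy in the gas phase, raises the barrier, counted from the reactant at its lowest located minimum, by 3.4 kcal/mol. Going from B3LYP-D3(BJ)/def2-SVP to ωB97X-D/def2-SVP//B3LYP-D3(BJ)/def2-SVP, in electronic energy in the gas phase, moves the barrier, counted from the reactant at its lowest located minimum, by 0.2 kcal/mol: the two values count as about the same.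

Solvent comes last. The barrier, counted from the reactant at its lowest located minimum, rises by 1.4 kcal/mol on the way from the gas phase into a conductor-like polarizable continuum model of acetonitrile, at B3LYP-D3(BJ)/def2-SVP, in electronic energy, and the barrier, counted from the reactant at its lowest located minimum, rises by 1.7 kcal/mol on the way from the gas phase into the SMD (solvation model based on density) continuum model of acetonitrile, at B3LYP-D3(BJ)/def2-SVP, in electronic energy. The second solvent gets the same two treatments. The barrier, counted from the reactant at its lowest located minimum, moves by 0.7 kcal/mol on the way from the gas phase into a conductor-like polarizable continuum model of toluene, at B3LYP-D3(BJ)/def2-SVP, in electronic energy: the two values count as about the same, and the barrier, counted from the reactant at its lowest located minimum, rises by 1.2 kcal/mol on the way from the gas phase into the SMD (solvation model based on density) continuum model of toluene, at B3LYP-D3(BJ)/def2-SVP, in electronic energy.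

That leaves the place where the step leads, the product on the right of the arrow. The step has a -16.2 kcal/mol reaction energy in electronic energy between the minima at the two ends of the path at B3LYP-D3(BJ)/def2-SVP in the gas phase. It also has a -22.7 kcal/mol reaction energy in electronic energy between the minima at the two ends of the path at ωB97M-V/def2-TZVP//B3LYP-D3(BJ)/def2-SVP in the gas phase.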